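Student: How high is the barrier when the ring of `Nc1cnn[nH]1` closes across itself to `NC12C=NN1N2`, and what does the transition state look like?

Let us begin with what a forecaster had in hand before any number existed. It saw the two drawn structures, the list of bonds that change, and the question. It saw no energy, no length and no bond order. With labels, the step is `N[c:1]1[nH][n:4][n:9][cH:7]1>>N[C:1]12N[N:4]1[N:9]=[CH:7]2`.

Read the drawing yourself. The reactant is a five-membered ring of two carbons and three nitrogens, and C1 carries an amino group. C1 and N4 are both joined to the ring nitrogen that bears hydrogen, but they are not joined to each other. In the product they are: the bond C1-N4 forms, and no bond breaks. The new bond cuts the old ring into a three-membered ring and a four-membered ring that share the edge C1-N4. The double bond between C7 and N9 is drawn in the four-membered ring.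

Now the reasoning from those drawings alone. The forecaster reasoned that the closure would be costly at every point. It argued that the stabilisation of the planar conjugated ring would be given up entirely, and that two small rings would have to be paid for in its place. The amino group was expected to matter hardly at all for the closure. The forecaster concluded that the product would lie well above the reactant, and that the transition state should therefore look like the product. It pictured C1 and N4 having to bend out of their flat surroundings before the new bond could gain strength. From that, the forecaster inferred that the distance between C1 and N4 at the transition state should already be that of a stretched single bond. For the height of the barrier, the forecaster thought of other rearrangements of this type and chose a value in their range.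

Then the geometry. The optimised saddle point has a single imaginary frequency of 718i cm-1, and its reacting atoms C1, N4, N9 and C7 make the four-membered ring, while C1 and N4 also make a ring of three atoms with the ring nitrogen that bears hydrogen. The closing contact appears there as C1-N4 at 1.83 Å at the transition state, and for reference the finished bond is C1-N4 at 1.48 Å at the product end of the path. On that distance, the blind forecast of 1.85 Å for C1-N4 at the transition state came out 0.02 Å too long, which counts as a hit.

To speak of electrons we need a convention: bond orders are Wiberg bond orders in the IAO basis and charges are IAO charges, at B3LYP-D3(BJ)/def2-SVP. The saddle point shows a C1-N4 bond order of 0.48 at the transition state, beside an N4-N9 bond order of 1.13. The other two bonds of the four-membered ring come with a C1-C7 bond order of 0.94 and a C7-N9 bond order of 1.82. The charges at the two ends of the new bond can be followed as well. C1 goes from 0.16 e on C1 at the reactant end of the path to 0.31 e on C1 at the transition state. For its partner the calculation has -0.13 e on N4 at the reactant end of the path and -0.30 e on N4 at the transition state. As for the course of the path, along the path the bonds change in one stage. How far along is the new bond at the top? C1-N4 has covered 47% of the way to its product bond order at the transition state. Where the saddle point stands between the two ends: the blind forecast that the transition state would be late does not hold: the transition state is central.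

That leaves your first question, the height. For all energies here, the level is ωB97M-V/def2-TZVP//B3LYP-D3(BJ)/def2-SVP in the gas phase and the energies are given in electronic energy, unless something else is named; a barrier is counted from the minimum at the reactant end of the path. The two minima are separated by a 75.1 kcal/mol reaction energy in electronic energy between the minima at the two ends of the path at ωB97M-V/def2-TZVP//B3LYP-D3(BJ)/def2-SVP in the gas phase. Three functionals were applied to the same geometries: on the geometries optimised at B3LYP-D3(BJ)/def2-SVP, the saddle point's and those of the minima on both sides, the barrier in electronic energy above the minimum at the reactant end of the path in the gas phase comes to 96.0 kcal/mol at B3LYP-D3(BJ)/def2-SVP, 93.7 kcal/mol at M06-2X/def2-TZVP and 91.5 kcal/mol at ωB97M-V/def2-TZVP. The blind forecast of 72.0 kcal/mol for the barrier in electronic energy above the minimum at the reactant end of the path at ωB97M-V/def2-TZVP//B3LYP-D3(BJ)/def2-SVP in the gas phase came out 19.5 kcal/mol too low.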